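I start with what is drawn. The diene is `[CH2:1]=[CH:4]/[CH:2]=[CH:6]/OC`. It carries a methoxy group on C6, and its other terminus, C1, is a plain methylene end. The partner is `[CH2:9]=[CH:5]C(N)=O`. Its amide group sits on C5, and C9 is the unsubstituted methylene end. Two bonds form: C1-C5 closes, and C6-C9 closes. C4-C2 rises to a double bond. C1-C4 drops to a single bond, C2-C6 drops to a single bond, and C5-C9 drops to a single bond. The product is `CO[C@@H]1C=CC[C@@H](C(N)=O)C1`, a ring of six atoms as drawn, with the methoxy group and the amide group on ring carbons that have one methylene carbon between them.

What would one say without a computer? The forecaster reasoned that the methoxy oxygen feeds electron density into the diene, and it reasoned that the amide carbonyl pulls density out of the alkene. It thought that such a pairing of partners should keep the climb moderate in bare electronic energy. For the reaction energy, the forecaster argued that two pi bonds are traded for two sigma bonds. It expected a strong release of energy, trimmed somewhat by the conjugation that the diene would give up.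

Now I need a convention. I fix it once: what follows is electronic energy at ωB97M-V/def2-TZVP on geometries from B3LYP-D3(BJ)/def2-SVP in the gas phase wherever nothing else is named, with each barrier counted from the separated molecules. For this exo saddle point I get a barrier of 18.3 kcal/mol in electronic energy above the separated molecules at ωB97M-V/def2-TZVP//B3LYP-D3(BJ)/def2-SVP in the gas phase. On the climb, the blind forecast of 21.0 kcal/mol for the barrier in electronic energy above the separated molecules at ωB97M-V/def2-TZVP//B3LYP-D3(BJ)/def2-SVP in the gas phase lies 2.7 kcal/mol over the calculated value. The product side comes next, with a reaction energy in electronic energy between the separate, relaxed molecules of the two sides at ωB97M-V/def2-TZVP//B3LYP-D3(BJ)/def2-SVP in the gas phase that comes to -43.0 kcal/mol. The blind forecast of -36.0 kcal/mol for the reaction energy in electronic energy between the separate, relaxed molecules of the two sides at ωB97M-V/def2-TZVP//B3LYP-D3(BJ)/def2-SVP in the gas phase lies 7.0 kcal/mol over the calculated value.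

I walk through the kinds of energy. Vibrations at rest come in, and I find a barrier of 19.9 kcal/mol in electronic energy with zero-point energy above the separated molecules at ωB97M-V/def2-TZVP//B3LYP-D3(BJ)/def2-SVP in the gas phase. The enthalpy of activation is the difference in heat content between the saddle point and the starting molecules, thermal terms included. Here it appears as a barrier of 19.1 kcal/mol in enthalpy above the separated molecules at ωB97M-V/def2-TZVP//B3LYP-D3(BJ)/def2-SVP in the gas phase. Then the free energy: going from electronic energy to free energy (harmonic, 1 atm) at B3LYP-D3(BJ)/def2-SVP in the gas phase raises the barrier, counted from the separated molecules, by 14.4 kcal/mol. With the other treatment of the soft vibrations the calculation has a barrier of 33.4 kcal/mol in free energy (low modes after Grimme, 1 atm) above the separated molecules at ωB97M-V/def2-TZVP//B3LYP-D3(BJ)/def2-SVP in the gas phase. With the standard state changed, the same saddle point stands at a barrier of 30.8 kcal/mol in free energy (harmonic, 1 M) above the separated molecules at ωB97M-V/def2-TZVP//B3LYP-D3(BJ)/def2-SVP in the gas phase.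

Next, other levels. Geometries stay fixed: keeping the structures of the saddle point and of the minima on both sides as B3LYP-D3(BJ)/def2-SVP gave them, the barrier in electronic energy above the separated molecules in the gas phase is 12.3 kcal/mol at B3LYP-D3(BJ)/def2-SVP, 21.5 kcal/mol at B3LYP/6-31G(d), 12.0 kcal/mol at B3LYP-D3(BJ)/6-31G(d), 16.2 kcal/mol at ωB97X-D/def2-SVP and 18.3 kcal/mol at ωB97M-V/def2-TZVP. One comparison I single out: going from B3LYP-D3(BJ)/def2-SVP to B3LYP/6-31G(d)//B3LYP-D3(BJ)/def2-SVP, in electronic energy in the gas phase, raises the barrier, counted from the separated molecules, by 9.2 kcal/mol.

Solvent models come at the end. For toluene, going from the gas phase to the SMD (solvation model based on density) continuum model of toluene at B3LYP-D3(BJ)/def2-SVP, in electronic energy, raises the barrier, counted from the separated molecules, by 1.1 kcal/mol. For acetonitrile, going from the gas phase to the SMD (solvation model based on density) continuum model of acetonitrile at B3LYP-D3(BJ)/def2-SVP, in electronic energy, raises the barrier, counted from the separated molecules, by 2.1 kcal/mol.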